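Start at the reactant end of the path, before any bond has started to change. The reaction as drawn is `CC[CH:3]=[C:7]=O.CC(C)=[C:1]=[O:8]>>CC[C@H:3]1[C:7](=O)[O:8][C:1]1=C(C)C`. As drawn, from left to right, this step is a [2+2] cycloaddition of two ketenes to a 4-alkylidene beta-lactone (the diketene type).

Two separate molecules at this end, so take them one at a time. One is ethylketene, `CC[CH:3]=[C:7]=O`: C3 is its terminal carbon, carrying one hydrogen and the ethyl group. C3 is double-bonded to C7, the central ketene carbon, and C7 is double-bonded to an unlabelled oxygen. The other is dimethylketene, `CC(C)=[C:1]=[O:8]`: C1 is its central carbon, double-bonded to O8 on one side and, on the other, to an unlabelled carbon carrying two methyl groups. That unlabelled carbon gets no new bond.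

Note to self on which atoms react: ethylketene uses its carbon-carbon double bond, C3 and C7, and dimethylketene uses its carbon-oxygen double bond, C1 and O8. Two bonds form, each joining one molecule to the other. C3-C1 is a new bond, between the ethyl-bearing carbon and the central carbon of dimethylketene. C7-O8 is a new bond, between the central carbon of ethylketene and the oxygen of dimethylketene. Inside the partners, C3-C7 drops to a single bond, and C1-O8 drops to a single bond.

The far end of the path is `CC[C@H:3]1[C:7](=O)[O:8][C:1]1=C(C)C`. This product has a four-membered ring. Going round it: C3, C7, O8, C1, and back to C3. Now atom by atom. C3 still carries its ethyl group and its hydrogen, and it is now a stereocentre, drawn as one configuration. C7 still has its unlabelled oxygen, now as a carbonyl group, and its bond to O8 completes the ester unit of the ring. O8 is the ring oxygen, bonded to C7 and C1. C1 is a ring carbon with a double bond out of the ring to the unlabelled carbon, and that double bond comes over from dimethylketene as drawn. So the two methyl groups stand on the neighbour of C1, and the ethyl group stands directly on C3. C7 and O8 carry no alkyl group.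

Energies are electronic, at B3LYP-D3(BJ)/def2-SVP in the gas phase, counted from the complex of the two partners; how far a bond has come means the share made of its change in Wiberg bond order between the path's two ends. This step's barrier is 21.8 kcal/mol and its reaction energy -29.2 kcal/mol. The saddle point in numbers: C3-C1 1.61 Å (bond order 0.77) and C7-O8 2.45 Å (bond order 0.15). On the mean the two forming bonds have come 46% of their way at the saddle point; the 251 steps of its class computed alike show a median of 33%, eight of ten between 26% and 44%: this step lies over the upper end of that span. Of these steps the half with a reaction energy of -30.8 kcal/mol or under has its saddle points at a median of 28%, the other half at 39%: in this class the bonds have come less far at the saddle points of the more downhill steps; this step is of the less downhill half. Three classes, computed alike and ordered by their median reaction energies, each with that median and, behind it, the median of how far the bonds have come at its saddle points: a 1,3-dipolar cycloaddition of an azomethine imine to an alkyne, 57 steps: -58.7 kcal/mol, 24%; this step's class, 251 steps: -30.8 kcal/mol, 33%; a 1,5-electrocyclisation of a vinyldiazo compound to a 3H-pyrazole, 58 steps: -2.4 kcal/mol, 41%. In 97 of every 100 steps of this step's class the bond that stands in C3-C1's place is further along at the saddle point than the one in C7-O8's, in 0 the other way round; in 3 the two are level or no call can be made; in this step C3-C1 is the further along. In this step's class the bonds have come within 11 points of the class's median in eight of ten or more of the steps: so much to allow for on a next step of the class; less far the more downhill that next step is. At the more reliable ωB97M-V/def2-TZVP the median reaction energy for the 1,5-electrocyclisation of a vinyldiazo compound to a 3H-pyrazole would be about -9 kcal/mol in place of -2.4 kcal/mol.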